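`[CH:9]#[N+:1][O-:2].CO[C:4]1=[CH:3]CCCC1=O`

I start with the bonds. C9-C4 forms. O2-C3 forms. Those are the two new bonds, and I hold on to them.

Now the molecules. One partner is `[CH:9]#[N+:1][O-:2]`. It is a chain of three heavy atoms: C9 carries a hydrogen, N1 carries the formal positive charge, O2 carries the formal negative charge. The other partner is `CO[C:4]1=[CH:3]CCCC1=O`. It is a six-membered carbon ring with a ketone. C4 bears the methoxy group and is the neighbour of the carbonyl carbon. C3 is the other alkene carbon and carries a hydrogen.

I write the product next: `CO[C@:4]12C(=O)CCC[C@H:3]1[O:2][N:1]=[CH:9]2`. C9 is now attached to C4, and O2 is attached to C3. C4 and C3 are shared by two rings. The new ring holds O2, N1, C9, C4 and C3.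

What else has to give way? C9-N1 is drawn triple at the start and drops to a double bond. C4-C3 is drawn double at the start and drops to a single bond. Nothing is drawn as broken outright. The reacting atoms at the saddle point form a ring of five atoms.

My questions are these. Where on the path does the transition state lie? Does the change run in one go or in separate stages? How high is the top?

I need conventions to read anything along the path. On the bond side, bond orders are Wiberg bond orders in the IAO basis. On the energy side, energies are given in electronic energy at B3LYP-D3(BJ)/def2-SVP in the gas phase, unless something else is named, and a barrier is counted from the complex of the two partners.

I begin at the reactant end of the stretch. I look at the two gaps, from C9 to C4 and from O2 to C3. In the calculation, at 4% of the stretch of the path in which the bonds change the electronic energy at B3LYP-D3(BJ)/def2-SVP in the gas phase is 16.7 kcal/mol above the complex of the two partners, with C9-C4 at 2.49 Å (bond order 0.06), O2-C3 at 2.50 Å (0.06).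

I move on. What I want next is the top of the path. The same two gaps are the things to watch there, along with their bond orders. The computed path shows that at 35% of that stretch the energy is 24.7 kcal/mol, with C9-C4 at 2.13 Å (bond order 0.32), O2-C3 at 2.26 Å (0.27).

That point needs a name. By the computed path, the transition state comes at 35% of the stretch of the path in which the bonds change. As for its character, judged by how far the bond changes have come, the transition state is early.

Now the question of stages. Along the path the bonds change in one stage.

For each new bond I can also ask where its own change reaches the midpoint. For the carbon-carbon bond, C9-C4 reaches half of its change at 45% of the stretch of the path in which the bonds change. For the carbon-oxygen bond, O2-C3 reaches half of its change at 53% of that stretch.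

The height remains. The path's own level gives a barrier in electronic energy above the complex of the two partners at B3LYP-D3(BJ)/def2-SVP in the gas phase that comes to 24.7 kcal/mol. A single-point energy on the same geometries yields a barrier in electronic energy above the complex of the two partners at ωB97M-V/def2-TZVP//B3LYP-D3(BJ)/def2-SVP in the gas phase that comes to 25.8 kcal/mol.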